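Take the reaction as drawn: `C/[CH:6]=[NH+:4]\[O-:2].C[C:3](=O)[C:7](N)=O>>C[C:3](=O)[O:2][NH:4][CH:6](C)[C:7](N)=O`. What sits on the reacting atoms? In `C/[CH:6]=[NH+:4]\[O-:2]`, C6 carries a methyl group and a hydrogen and is double-bonded to N4. N4 carries a hydrogen and a positive charge, and O2, bonded to N4, carries a negative charge. In `C[C:3](=O)[C:7](N)=O`, C3 carries a methyl group and a carbonyl oxygen. Directly bonded to it is C7, which carries an amino group and a carbonyl oxygen of its own.

What has to change? C3-C7 breaks, so the two carbonyl carbons part company. C6-C7 forms, C3-O2 forms, and C6-N4 drops to a single bond. Follow the groups and you can see where each one ends up: the methyl and carbonyl oxygen of C3 now stand on O2 as an ester-like end, and the amino group and carbonyl oxygen of C7 now stand on C6. N4, with its hydrogen, links O2 and C6.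

Where do the energies come from? The saddle point of this step and the minima on both sides were optimised at B3LYP-D3(BJ)/def2-SVP. At the saddle point, the reacting atoms C6, N4, O2, C3 and C7 form a ring of five atoms. Every other level you meet here is a single point on those geometries. That leaves you two questions. How high is the barrier at each level? And how far does the number differ from one level to the next?

Start with the convention: barriers are counted from the separated molecules; unless something else is named they are given in electronic energy, in the gas phase, at B3LYP-D3(BJ)/def2-SVP. You begin from a barrier in electronic energy above the separated molecules at B3LYP-D3(BJ)/def2-SVP in the gas phase that comes to 37.5 kcal/mol. On those same geometries, the calculation also gives a barrier in electronic energy above the separated molecules at B3LYP/def2-SVP//B3LYP-D3(BJ)/def2-SVP in the gas phase that comes to 45.6 kcal/mol. Next in line stands a barrier in electronic energy above the separated molecules at M06-2X/def2-TZVP//B3LYP-D3(BJ)/def2-SVP in the gas phase that comes to 42.8 kcal/mol. The last level brings a barrier in electronic energy above the separated molecules at ωB97M-V/def2-TZVP//B3LYP-D3(BJ)/def2-SVP in the gas phase that comes to 43.0 kcal/mol.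

Now set each of these against the level of the geometry, in the same order. What does the opening pair give you? Going from B3LYP-D3(BJ)/def2-SVP to B3LYP/def2-SVP//B3LYP-D3(BJ)/def2-SVP, in electronic energy in the gas phase, raises the barrier, counted from the separated molecules, by 8.1 kcal/mol. And the next one? Going from B3LYP-D3(BJ)/def2-SVP to M06-2X/def2-TZVP//B3LYP-D3(BJ)/def2-SVP, in electronic energy in the gas phase, raises the barrier, counted from the separated molecules, by 5.3 kcal/mol. What remains? Going from B3LYP-D3(BJ)/def2-SVP to ωB97M-V/def2-TZVP//B3LYP-D3(BJ)/def2-SVP, in electronic energy in the gas phase, raises the barrier, counted from the separated molecules, by 5.5 kcal/mol.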